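The forecaster had the drawn structures, the list of bonds that change, the method and the medium. It had no geometry, no energy and no orbital from the calculation. What can anyone read from the drawings? Partner A is `[CH2-:4]/[N+:6](C)=[CH:9]\C#N`, which bears C4, N6 and C9, and partner B is `C[C:3]#[C:2]C=O`, which bears C2 and C3. In partner A the positively charged nitrogen N6 carries a methyl group and sits between two carbon ends. C4 is a bare methylene end with the formal negative charge, and C9 bears one hydrogen and a cyano group. In partner B the triple bond runs between C2 and C3. C2 holds the aldehyde group and C3 holds a methyl group. The product `C[C:3]1=[C:2](C=O)[C@H:9](C#N)[N:6](C)[CH2:4]1` is a five-membered ring with one nitrogen in it. To get there, C9-C2 forms and C4-C3 forms. The triple bond of partner B ends up as the double bond of the ring, still next to the aldehyde group, and the N6-C9 double bond of partner A becomes a single bond.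

From this the forecaster reasoned that both new bonds would close in one passage over one saddle point, though unevenly. It thought that partner A would act as the nucleophile. The forecaster argued that C4 should be the end with the greater push, since the cyano group would pull density away from C9. On the alkyne the forecaster judged that C3 should be the electrophilic carbon, being the one further from the carbonyl. It therefore expected the bond between C4 and C3 to be the shorter of the two at the saddle point, and it expected the bond between C9 and C2 to be clearly longer.

For the barrier the forecaster reasoned that a reactive ylide and an alkyne carrying an aldehyde group should need only a small electronic climb. It thought that the cyano group would steady partner A and so add something to that climb. The forecaster assumed that bringing two free molecules into one would cost further free energy at room temperature. Finally the forecaster argued that trading a pi bond and the ylide for two sigma bonds and a ring should release a great deal of energy, so it expected the saddle point to come early, with both contacts still long.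

Now to the optimised saddle point, starting with the methylene end. The geometry has C4-C3 measuring 2.17 Å at the transition state. For this contact, the forecast of 2.22 Å for C4-C3 is 0.05 Å longer than the calculated value and counts as a hit. At the cyano-bearing end the same structure shows C9-C2 measuring 2.71 Å. The forecast of 2.60 Å for C9-C2 is 0.11 Å shorter than the calculated value and counts as a hit. The ring in its finished form has C9-C2 measuring 1.52 Å at the product end of the path and C4-C3 measuring 1.50 Å.

Distances say where the atoms are; how much bonding there is between them needs another measure. A word on definitions: bond orders are Wiberg bond orders in the IAO basis and charges are IAO charges, at B3LYP-D3(BJ)/def2-SVP. By that measure, the bond order of C9-C2 at the transition state, 0.12, is smaller than that of C4-C3, 0.34. The old triple bond is found as C2-C3 with a bond order of 2.43 at the transition state, and inside partner A the calculation has C4-N6 with a bond order of 1.34. Counted as progress, on average the two forming bonds stand at 23% of their change in bond order. The motion over the top belongs to a single imaginary frequency of 304i cm-1, and of the stretching of the two forming bonds in the imaginary mode, C4-C3 makes up 91%. Electrons move between the partners as well: partner A has given up 0.21 e of charge at the transition state. As to where on the path this saddle point lies, the blind forecast that the transition state would be early holds: this is an early transition state.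

What remains is the cost in energy. The convention comes before any value: the level is ωB97M-V/def2-TZVP//B3LYP-D3(BJ)/def2-SVP in the gas phase and the energies are given in free energy (harmonic, 1 M), unless something else is named; a barrier is counted from the separated molecules. From start to finish the ring closure comes with a reaction energy of -61.9 kcal/mol in free energy (harmonic, 1 M) between the separate, relaxed molecules of the two sides at ωB97M-V/def2-TZVP//B3LYP-D3(BJ)/def2-SVP in the gas phase. The climb to the saddle point is a barrier in free energy (harmonic, 1 M) above the separated molecules at ωB97M-V/def2-TZVP//B3LYP-D3(BJ)/def2-SVP in the gas phase that comes to 13.9 kcal/mol. On that height, the blind forecast of 16.0 kcal/mol for the barrier in free energy (harmonic, 1 M) above the separated molecules at ωB97M-V/def2-TZVP//B3LYP-D3(BJ)/def2-SVP in the gas phase lies 2.1 kcal/mol over the calculated value.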